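How high is the barrier for `c1ccc(-c2cc[n:9][c:6]([N:8]=[N+:7]=[N-:5])c2)nc1>>c1ccc(-c2cc[n:9]3[n:5][n:7][n:8][c:6]3c2)nc1`, and what does its transition state look like?

The forecaster thought that the ring nitrogen N9 would use its lone pair to attack the terminal azide nitrogen N5. As drawn, from left to right, this step is an azide-tetrazole ring closure.

Before going on with that idea, let us read the drawing together, slowly. The left side has two six-membered rings joined by a single bond. The right side keeps both of them and adds a five-membered ring fused to one. Now for the atoms. N9 and C6 stand next to each other in the ring, and C6 carries the azide group through N8. The chain runs on from N8 to N7 and ends at N5. The second pyridine ring stands on the carbon opposite N9. One new bond forms, N9-N5, and no bond breaks.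

With that in front of us, we can follow the forecast. The forecaster reasoned that the cost would lie mainly in bending the linear azide and in the readiness of N9 to offer its lone pair. It thought that the second pyridine ring would make that lone pair slightly less available. The forecaster assumed that the lowest minimum would have the azide turned away from N9, and it expected a small rotation cost on top. The forecaster inferred its figure for the barrier from these costs. The forecaster reasoned that the N9-N5 distance at the transition state should lie between the final ring bond and the separation in the reactant. It judged that the azide would be partly bent and the new bond partly formed, so the transition state should sit centrally on the path.

Now we can turn to the calculation, and first to what its energies mean. Unless something else is named, an energy here is a free energy (harmonic, 1 atm) at M06-2X/def2-TZVP on geometries from B3LYP-D3(BJ)/def2-SVP in the gas phase, and a barrier is counted from the reactant at its lowest located minimum. What does it cost to reach the top? The calculation gives a 23.7 kcal/mol barrier in free energy (harmonic, 1 atm) above the reactant at its lowest located minimum at M06-2X/def2-TZVP//B3LYP-D3(BJ)/def2-SVP in the gas phase. The blind forecast of 22.0 kcal/mol for the barrier in free energy (harmonic, 1 atm) above the reactant at its lowest located minimum at M06-2X/def2-TZVP//B3LYP-D3(BJ)/def2-SVP in the gas phase lies 1.7 kcal/mol under the calculated value and counts as a hit.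

And what separates the two ends of the step? Here we have a reaction energy of -0.8 kcal/mol in free energy (harmonic, 1 atm) between the separate, relaxed molecules of the two sides at M06-2X/def2-TZVP//B3LYP-D3(BJ)/def2-SVP in the gas phase. The path has a single stage.

Next, the new ring bond, which is the one you can follow most easily by eye. The optimised structures have an N9-N5 distance of 1.35 Å at the product end of the path and an N9-N5 distance of 1.99 Å at the transition state. The forecast of 1.95 Å for N9-N5 is 0.04 Å shorter than the calculated value and counts as a hit.

How far have the electrons moved by the top of the path? Bond orders are Wiberg bond orders in the IAO basis and charges are IAO charges, at B3LYP-D3(BJ)/def2-SVP. The ring nitrogen has N9 with a charge of -0.32 e at the reactant end of the path and N9 with a charge of -0.19 e at the transition state. Its partner at the azide end has N5 with a charge of -0.13 e at the reactant end of the path and N5 with a charge of -0.07 e at the transition state.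

Now take the three bonds in turn. The saddle point has N9-N5 with a bond order of 0.44, C6-N8 with a bond order of 1.17 and N7-N5 with a bond order of 2.09. N9-N5 has covered 36% of the way to its product bond order. As to the place of the saddle point on the path, the blind forecast that the transition state would be central does not hold: the saddle point is early.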